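In `C[C:6]#[N+:1][CH2-:2].Clc1cccc([C:4]#[N:3])c1>>C[C:6]1=[N:1][CH2:2][N:3]=[C:4]1c1cccc(Cl)c1` the bonds to be made are C6-C4 and C2-N3, while C4-N3 drops to a double bond. The step drawn here, read from left to right, is a 1,3-dipolar cycloaddition of a nitrile ylide to a cyano group. The nitrile ylide is a chain of three heavy atoms, C6, N1 and C2, with a methyl group on C6. C6 is joined to N1 by a triple bond, and N1 bears the formal positive charge and a single bond to C2. C2 is a methylene end with the formal negative charge. The second molecule is a benzene ring with two substituents meta to each other: a chlorine atom and the cyano group. The carbon of that group, C4, is attached to the ring, and its nitrogen is N3. The bond between C6 and N1 is drawn double in the product, which is a neutral five-membered ring of C6, N1, C2, N3 and C4. In that ring C4 bears the chlorine-substituted benzene ring, C6 bears the methyl group, and the methylene carbon C2 stands between the two nitrogen atoms. The geometries come from B3LYP-D3(BJ)/def2-SVP; the barriers, electronic energies in the gas phase, count from the separated molecules. From B3LYP/def2-SVP to B3LYP-D3(BJ)/def2-SVP this step's barrier goes from 10.7 kcal/mol to 4.1 kcal/mol: by -6.6 kcal/mol. In its class 34 steps are computed alike, median move -6.2 kcal/mol; eight of ten moves range from -8.2 kcal/mol to -5.1 kcal/mol: this step lies inside that span. What carries over to a next step computed alike is the barrier at B3LYP/def2-SVP plus the class's median, with an allowance of 2.0 kcal/mol, as an estimate of the barrier at B3LYP-D3(BJ)/def2-SVP: of the steps counted, eight of ten or more bear that out. Taken as it is, this step's barrier at B3LYP/def2-SVP misses the one at B3LYP-D3(BJ)/def2-SVP by 6.6 kcal/mol; counting the median in, the sum is 4.5 kcal/mol, the distance 0.4 kcal/mol: within the allowance. This step belongs to the 34 steps counted.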